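The reactant `[CH3:6][CH2:3][CH:2](C)N[C:9](=[O:8])O` is a carbamic acid whose nitrogen is bonded to the carbon C2. C2 carries a methyl group, a hydrogen, the nitrogen and the ethyl chain made of C3 and C6; H6 is one of the hydrogens on the terminal carbon C6. On the other side of the nitrogen stands C9, which bears a hydroxyl group and the doubly bonded oxygen O8. With the labels in place the step is written `C[CH:2](N[C:9](O)=[O:8])[CH2:3][CH3:6]>>C[CH:2]1N[C:9]1(O)[OH:8].[CH2:6]=[CH2:3]`. Four bonds change as drawn. C2-C3 breaks, and C6-H6 breaks. C2-C9 forms, which closes a ring of three atoms through the nitrogen. O8-H6 forms, which turns the carbonyl oxygen into a second hydroxyl group on C9. C3 and C6 leave as `[CH2:6]=[CH2:3]`, and the remainder is `C[CH:2]1N[C:9]1(O)[OH:8]`. The reacting atoms C2, C3, C6, H6, O8 and C9 make up a ring of six atoms in the transition state.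

What would one expect from these structures alone? The forecaster reasoned that nothing in the chain helps the cleavage, since both the carbon-carbon bond and the carbon-hydrogen bond were thought to be ordinary unactivated ones. The forecaster argued that the carbonyl carbon must also give up its double bond to oxygen on the way to a small ring, so the barrier should be very high. The forecaster judged the products to be much higher in energy than the reactant, so the transition state should come late. On the sequence, the forecaster pictured the loss of the two-carbon piece and the delivery of the hydrogen to oxygen as moving jointly at the start. Only then would C2 swing onto the carbon of the former carbonyl group, in the forecaster's view. The oxygen-hydrogen bond was therefore expected to be made ahead of the ring bond. The path should then show two recognisable stages over one transition state, a fragmentation with hydrogen shift and then a ring closure.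

Following the path needs two conventions. For the energies, the level is B3LYP-D3(BJ)/def2-SVP in the gas phase and the energies are given in electronic energy, unless something else is named; a barrier is counted from the minimum at the reactant end of the path. For the bonds, bond orders are Wiberg bond orders in the IAO basis.

The place to look at the start of the stretch is the chain bond at C2 and the gap between C2 and C9: at 4% of the stretch of the path in which the bonds change the electronic energy at B3LYP-D3(BJ)/def2-SVP in the gas phase is 56.3 kcal/mol above the minimum at the reactant end of the path, with C2-C9 at 2.17 Å (bond order 0.05), O8-H6 at 1.89 Å (0.03), C2-C3 at 1.89 Å (0.90), C6-H6 at 1.10 Å (0.92). Next comes the top of the path, where the calculation gives a barrier of 109.4 kcal/mol in electronic energy above the minimum at the reactant end of the path at B3LYP-D3(BJ)/def2-SVP in the gas phase. A single-point energy on the same geometries gives a barrier of 112.0 kcal/mol in electronic energy above the minimum at the reactant end of the path at ωB97M-V/def2-TZVP//B3LYP-D3(BJ)/def2-SVP in the gas phase. On the height of the climb, the blind forecast of 78.0 kcal/mol for the barrier in electronic energy above the minimum at the reactant end of the path at B3LYP-D3(BJ)/def2-SVP in the gas phase came out 31.4 kcal/mol too low.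

Where on the path does this top lie? According to the calculation, the transition state comes at 65% of the stretch of the path in which the bonds change. On its position, the blind forecast that the transition state would be late does not hold: judged by how far the bond changes have come, the transition state is central. The hydrogen H6 stands between its two partners there, and C6-H6 and O8-H6 are about equally far along at the transition state.

Beyond the top, the things to watch are the hydrogen at O8 and the closing ring: at 74% of the stretch of the path in which the bonds change the electronic energy at B3LYP-D3(BJ)/def2-SVP in the gas phase is 103.3 kcal/mol above the minimum at the reactant end of the path, with C2-C9 at 1.72 Å (bond order 0.70), O8-H6 at 1.03 Å (0.66), C2-C3 at 2.40 Å (0.14), C6-H6 at 1.58 Å (0.18).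

How do the two new bonds compare in timing? The calculation finds that C2-C9 reaches half of its change at 62% of the stretch of the path in which the bonds change, and that O8-H6 reaches half of its change at 65% of that stretch. On the sequence, the blind forecast that O8-H6 would change before C2-C9 along the path does not hold: along the path C2-C9 and O8-H6 change together. On the shape of the path, the forecast that the path would run in two stages does not hold: the path has a single stage.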